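Let us start with what the drawing shows. In `C=CC[N+:8](=[CH2:5])[O-:4]` the nitrogen N8 carries an allyl group, a formal positive charge and a double bond to the methylene carbon C5, and its other neighbour O4 carries the formal negative charge. In `COC(=O)[CH:6]=[CH2:3]` the alkene carbon C6 bears the methyl ester group, and C3 is a plain methylene end. The product `C=CC[N:8]1[CH2:5][CH2:3][C@H:6](C(=O)OC)[O:4]1` is a five-membered ring as drawn. To get there, C5-C3 forms and O4-C6 forms, while C5-N8 drops to a single bond and C3-C6 drops to a single bond.

How high is the climb, judged from the drawing alone? The forecaster reasoned that the ester group should make the alkene a good partner for the dipole. It reasoned that the bare methylene at the dipole's carbon end should leave the new carbon-carbon bond easy to reach. For the reaction energy, the forecaster argued that two pi bonds would be traded for two sigma bonds. It thought that the weak nitrogen-oxygen bond kept in the ring and the ester's lost conjugation should trim the energy released.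

Now we need a convention: energies are given in electronic energy at ωB97M-V/def2-TZVP//B3LYP-D3(BJ)/def2-SVP in the gas phase, unless something else is named, and a barrier is counted from the separated molecules. With it, the calculation finds a 6.7 kcal/mol barrier in electronic energy above the separated molecules at ωB97M-V/def2-TZVP//B3LYP-D3(BJ)/def2-SVP in the gas phase. On the height of that saddle point, the blind forecast of 12.0 kcal/mol for the barrier in electronic energy above the separated molecules at ωB97M-V/def2-TZVP//B3LYP-D3(BJ)/def2-SVP in the gas phase lies 5.3 kcal/mol over the calculated value. The other side of the ledger is a reaction energy in electronic energy between the separate, relaxed molecules of the two sides at ωB97M-V/def2-TZVP//B3LYP-D3(BJ)/def2-SVP in the gas phase that comes to -33.7 kcal/mol. The blind forecast of -25.0 kcal/mol for the reaction energy in electronic energy between the separate, relaxed molecules of the two sides at ωB97M-V/def2-TZVP//B3LYP-D3(BJ)/def2-SVP in the gas phase lies 8.7 kcal/mol over the calculated value.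

That is one number for this saddle point, and we can write several beside it. We walk through the kinds of energy. As a start, going from electronic energy to electronic energy with zero-point energy at B3LYP-D3(BJ)/def2-SVP in the gas phase raises the barrier, counted from the separated molecules, by 1.7 kcal/mol. In the next column of our whiteboard stands a 7.7 kcal/mol barrier in enthalpy above the separated molecules at ωB97M-V/def2-TZVP//B3LYP-D3(BJ)/def2-SVP in the gas phase. The free energy of activation is the difference in free energy between the transition state and the chosen starting point, and it is the quantity that enters the rate constant. For our pair the computed value is a 21.3 kcal/mol barrier in free energy (harmonic, 1 atm) above the separated molecules at ωB97M-V/def2-TZVP//B3LYP-D3(BJ)/def2-SVP in the gas phase. Treating the low modes differently, we get a 22.0 kcal/mol barrier in free energy (low modes after Grimme, 1 atm) above the separated molecules at ωB97M-V/def2-TZVP//B3LYP-D3(BJ)/def2-SVP in the gas phase. Changing the standard state as well leaves us with a 20.1 kcal/mol barrier in free energy (low modes after Grimme, 1 M) above the separated molecules at ωB97M-V/def2-TZVP//B3LYP-D3(BJ)/def2-SVP in the gas phase.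

The remaining question is from where we count. The two partners can form a complex on the way in, and from that zero we read a 13.9 kcal/mol barrier in electronic energy above the complex of the two partners at ωB97M-V/def2-TZVP//B3LYP-D3(BJ)/def2-SVP in the gas phase. At the level of the geometries, counted from the complex of the two partners the barrier in electronic energy at B3LYP-D3(BJ)/def2-SVP in the gas phase is 10.2 kcal/mol higher than counted from the separated molecules. The depth of the complex is no sharp number here: in a double-zeta basis close partners borrow each other's basis functions, and that lowers both the complex and the transition state by a few kcal/mol against the separated molecules.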